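I start with what the forecaster could see. It had the two drawn molecules, the list of bonds that change, the level and the medium. It had no energy, no length, no charge from any calculation.

Let me set the scene myself. The reaction is `O=[C:7]=[CH:3]C(F)(F)F.C1CO[CH:9]=[CH:2]C1>>O=[C:7]1[C@H:3](C(F)(F)F)[C@@H:9]2OCCC[C@H:2]12`. To fix the names, partner A is `O=[C:7]=[CH:3]C(F)(F)F`, which bears C3 and C7, and partner B is `[CH:2]1=[CH:9]OCCC1`, which bears C2 and C9. Two bonds form: C7-C2 forms and C3-C9 forms. That closes a four-membered ring with a carbonyl group in it, fused to the six-membered ring that holds the oxygen. C3-C7 drops to a single bond. C2-C9 drops to a single bond. C3 bears the trifluoromethyl group. C9 is the ring carbon next to oxygen, and C2 is its neighbour on the other side.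

Now the forecaster's line of thought. The forecaster reasoned that C7 would be the electrophilic site, made more so by the trifluoromethyl group next door on C3. It thought that the ring oxygen would push electron density toward C2, so that C2 should be the nucleophilic end. The forecaster expected positive character on C9 to be steadied by the ring oxygen. It expected the negative charge on the other fragment to be spread over the carbonyl oxygen and helped by the trifluoromethyl group. From this the forecaster concluded that C7-C2 should be partly made at the transition state. C3-C9 was expected to be still very long there. The forecaster judged the two molecules well paired, so the barrier should stay small. It also assumed that both molecules would keep close to their starting shapes, so the transition state should sit early on the path.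

I turn to the calculation, geometry first. I look at the bond from the carbonyl carbon to the ring. The optimised saddle point has C7-C2 measuring 1.64 Å at the transition state. On that distance, the forecast of 1.95 Å for C7-C2 was 0.31 Å too long. Next I look across the ring at the other contact. There the structure shows C3-C9 measuring 2.50 Å. The forecast of 2.65 Å for C3-C9 was 0.15 Å too long, which counts as a hit.

How far has each bond come? I need a convention for that: the charges are IAO charges and the bond orders are of Wiberg's kind, in the IAO basis, at B3LYP-D3(BJ)/def2-SVP. With it, C7-C2 has made 81% of its change in bond order at the transition state, and C3-C9 has made 26% of its change in bond order. For the pair, on average the two forming bonds stand at 54% of their change in bond order. Where on the path does that leave the saddle point? The blind forecast that the transition state would be early does not hold: this is a central transition state.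

Charge is next. In the calculation partner B has given up 0.46 e of charge at the transition state.

Now the cost of the shapes. I need an energy convention before I go on: what follows is electronic energy at ωB97M-V/def2-TZVP on geometries from B3LYP-D3(BJ)/def2-SVP in the gas phase wherever nothing else is named, with each barrier counted from the separated molecules. Bending the two molecules is priced separately, and the electronic distortion energy of partner B at B3LYP-D3(BJ)/def2-SVP in the gas phase, 17.9 kcal/mol, is smaller than that of partner A, 38.7 kcal/mol. The bookkeeping closes, as the 38.7 kcal/mol of electronic energy to distort partner A, the 17.9 kcal/mol of electronic energy to distort partner B and the electronic interaction energy of -48.5 kcal/mol between them add up to the barrier of 8.1 kcal/mol in electronic energy above the separated molecules at B3LYP-D3(BJ)/def2-SVP in the gas phase.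

One question is left, the height of the climb. The calculation finds a 13.4 kcal/mol barrier in electronic energy above the separated molecules at ωB97M-V/def2-TZVP//B3LYP-D3(BJ)/def2-SVP in the gas phase. As to that height, the blind forecast of 12.0 kcal/mol for the barrier in electronic energy above the separated molecules at ωB97M-V/def2-TZVP//B3LYP-D3(BJ)/def2-SVP in the gas phase was 1.4 kcal/mol too low, which counts as a hit.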